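`C1CO[B:9]([CH2:5][CH:1]=[CH2:8])O1.CC[CH:3]=[O:6]`

C8-C3 forms, B9-O6 forms and C5-B9 breaks in `C1CO[B:9]([CH2:5][CH:1]=[CH2:8])O1.CC[CH:3]=[O:6]>>CC[C@@H:3]([CH2:8][CH:1]=[CH2:5])[O:6][B:9]1OCCO1`. The step drawn here, read from left to right, is an allylboration of an aldehyde. On the left, the boron partner is `[CH2:8]=[CH:1][CH2:5][B:9]1OCCO1`. B9 sits in a five-membered ring with two oxygens and two methylene carbons, and its third bond goes to C5, the methylene end of an allyl chain. C5 is joined to C1, which carries one hydrogen, and C1 is double-bonded to C8, the terminal methylene. The other partner is propanal, `CC[CH:3]=[O:6]`: C3 carries one hydrogen and an ethyl group and is double-bonded to O6. On the right stands one molecule, `[CH2:5]=[CH:1][CH2:8][C@H:3](CC)[O:6][B:9]1OCCO1`. Inside the chain, C8-C1 drops to a single bond and C1-C5 rises to a double bond. C5 is now the terminal methylene of the alkene, and C8 is the methylene linking C1 to C3. O6-C3 drops to a single bond. C3 ends up with four different groups (hydrogen, ethyl, O6 and C8), a stereocentre with the configuration as drawn. B9 ends up bound to three oxygens: O6 and the two of its ring. One set of geometries, optimised at B3LYP-D3(BJ)/def2-SVP, serves both levels; each reaction energy is taken between the separate, relaxed molecules of the two sides; the comparison is of electronic energies in the gas phase. At B3LYP-D3(BJ)/def2-SVP this step's reaction energy is -42.2 kcal/mol; at B3LYP-D3(BJ)/def2-TZVP it is -37.0 kcal/mol; that is a shift of +5.2 kcal/mol. Within the class, over 98 counted steps, the median shift is +6.1 kcal/mol and eight of ten fall between +5.1 kcal/mol and +6.9 kcal/mol; this step is among those counted and lies inside that span. For a further step of this class, the class's rule gives that step's reaction energy at B3LYP-D3(BJ)/def2-TZVP as the one at B3LYP-D3(BJ)/def2-SVP plus 6.1 kcal/mol, usually to within 1.0 kcal/mol, that span's farthest reach from its median; such a margin covers the move from one level to the other and says nothing of the error left at the second. This step by the rule: -42.2 kcal/mol plus 6.1 kcal/mol comes to -36.1 kcal/mol, where B3LYP-D3(BJ)/def2-TZVP gives -37.0 kcal/mol, a gap of 0.9 kcal/mol, inside the margin.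

How often such an estimate holds was counted on some computed cases of the class; for further cases it may hold less often.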